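Question: for the ring closure `[H]/[N:4]=[CH:9]\[C:1](O)=[CH:7]\C>>C[CH:7]1[NH:4][CH:9]=[C:1]1O`, what did a forecaster who saw only the structures say about the barrier, about the length of the forming bond and about the position of the transition state, and what does the calculation give?

The forecaster thought at once of a thermal ring closure of a conjugated chain of four atoms. The open reactant `[H]/[N:4]=[CH:9]\[C:1](O)=[CH:7]\C` carries an imine nitrogen, N4, at one end and a carbon with a methyl group, C7, at the other. C9 and C1 lie between them, and C1 bears a hydroxy group. In the product `C[CH:7]1[NH:4][CH:9]=[C:1]1O` these four atoms make up a ring. C7-N4 forms. C1-C7 drops to a single bond, C1-C9 rises to a double bond, and C9-N4 drops to a single bond.

The forecaster reasoned that a small ring built from an open conjugated chain should lie above that chain in energy. It therefore expected a high barrier, of the order it would assign to the closure of a simple diene to its four-membered ring. The forecaster thought that the hydroxy group on C1 would push some electron density into the chain and ease the closure a little. It expected the methyl group on C7 to cost a little as the two ends turn toward each other, and it reasoned that the two effects would cancel. The forecaster argued that a climb of this kind should put the transition state close to the product, with the ring all but closed. For the forming bond it expected a short distance, because the forecaster judged the nitrogen end to be small and the terminal carbon to be somewhat poor in electrons.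

Now the calculation, beginning with the geometry. It locates a transition state in which the reacting atoms form a ring of four, with a single imaginary frequency of 644i cm-1. As for the course of the reaction, the path runs in one stage. The calculation gives C7-N4 at 2.10 Å at the transition state. In the closed ring it gives C7-N4 at 1.51 Å at the product end of the path.

How far have the bonds changed at the transition state? A word on the quantities: the bond orders are of Wiberg's kind, in the IAO basis and the charges are IAO charges. The calculation gives a bond order of 0.62 for C7-N4 at the transition state, and C7-N4 stands at 61% of its change in bond order. Around the ring it finds a bond order of 1.23 for C1-C7, a bond order of 1.55 for C1-C9 and a bond order of 1.30 for C9-N4. For the two ends that join, the calculation gives C7 with a charge of -0.17 e at the reactant end of the path and N4 with a charge of -0.40 e. At the transition state it gives C7 with a charge of -0.08 e at the transition state and N4 with a charge of -0.42 e.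

How high is the climb? On the convention: barriers are counted from the minimum at the reactant end of the path; unless something else is named they are given in electronic energy, in the gas phase, at B3LYP-D3(BJ)/def2-SVP. The calculation gives a barrier of 54.2 kcal/mol in electronic energy above the minimum at the reactant end of the path at B3LYP-D3(BJ)/def2-SVP in the gas phase. For the whole step it gives a reaction energy of 20.0 kcal/mol in electronic energy between the minima at the two ends of the path at B3LYP-D3(BJ)/def2-SVP in the gas phase.

The verdicts come item by item. On the forming bond: the blind forecast of 2.05 Å for C7-N4 at the transition state came out 0.05 Å too short, which counts as a hit. On the position along the path: the blind forecast that the transition state would be late holds: this is a late transition state. On the height: the blind forecast of 42.0 kcal/mol for the barrier in electronic energy above the minimum at the reactant end of the path at B3LYP-D3(BJ)/def2-SVP in the gas phase came out 12.2 kcal/mol too low.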